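`c1ccc(C[C:9](=[O+:3][O-:5])[CH2:8]c2ccccn2)nc1`

Both groups on the central carbon of the reactant are alike as drawn: C9 carries two methylene groups, and each methylene ends in a pyridine ring, joined through the ring carbon next to the ring nitrogen. One of these methylene carbons is labelled C8, and it bears the hydrogen H8; the other methylene carries no label. C9 is joined by a double bond to O3, which bears a formal positive charge and carries O5, a terminal oxygen with a formal negative charge. The molecule is neutral overall, with its two opposite charges on adjacent oxygens. Read along the chain, the reacting atoms run C8, C9, O3, O5, with H8 on C8 at one end and the negatively charged O5 at the other. The reaction is drawn as `c1ccc(C[C:9](=[O+:3][O-:5])[CH2:8]c2ccccn2)nc1>>c1ccc(C/[C:9]([O:3][OH:5])=[CH:8]\c2ccccn2)nc1`. As drawn, from left to right, this step is a 1,4-shift of a hydrogen from the syn alkyl group of a carbonyl oxide to its end oxygen. In the drawing, the H8-C8 bond breaks and the H8-O5 bond forms. C8-C9 rises to a double bond, and C9-O3 drops to a single bond. The product is a vinyl hydroperoxide, `[OH:5][O:3]/[C:9](=[CH:8]/c1ccccn1)Cc1ccccn1`: C9 is now an alkene carbon bearing O3, C8 is an alkene carbon bearing one hydrogen and its pyridine ring, and O5 closes the chain bearing H8, with neither oxygen carrying a formal charge. The geometries come from B3LYP-D3(BJ)/def2-SVP; the barriers, electronic energies in the gas phase, count from the reactant at its lowest located minimum. Between M06-2X/def2-TZVP and ωB97M-V/def2-TZVP this step's barrier moves by -1.1 kcal/mol: from 17.0 kcal/mol to 15.9 kcal/mol. Computed alike, 63 steps of its class show a median move of -1.0 kcal/mol; eight of ten of those steps lie between -1.2 kcal/mol and -0.7 kcal/mol: this step lies inside that span. What carries over to a next step computed alike is the barrier at M06-2X/def2-TZVP plus the class's median, with an allowance of 0.3 kcal/mol, as an estimate of the barrier at ωB97M-V/def2-TZVP: in the class itself that held for eight of ten or more of the steps. With no median added, this step's two barriers, 17.0 kcal/mol and 15.9 kcal/mol, are 1.1 kcal/mol apart; counting the median in, the sum is 16.0 kcal/mol, the distance 0.1 kcal/mol: within the allowance. The 63 steps counted include this step.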